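Let us put the reactant on the board and stay with it for a moment, with every bond still as drawn. It is `C[CH:4]1[NH:3][CH:5](C)[CH:8](C)[CH:7]1N`, a saturated ring of five atoms: N3, C4, C7, C8 and C5. N3 carries a hydrogen and sits between C4 and C5, and each of these two carbons bears a methyl group. C7 bears the amino group, C8 a methyl group.

On the right of the arrow we have two fragments, `C[CH-:4]/[NH+:3]=[CH:5]\C` and `C/[CH:8]=[CH:7]\N`. The three atoms C4, N3 and C5 leave as one fragment, drawn with a negative formal charge on C4 and a positive one on N3. C7 and C8 leave as the other, still with the amino group on C7. For that to happen, C7-C4 breaks and C5-C8 breaks. In the drawing, C7-C8 rises to a double bond, and so does C5-N3. The whole of it reads `C[CH:4]1[NH:3][CH:5](C)[CH:8](C)[CH:7]1N>>C[CH-:4]/[NH+:3]=[CH:5]\C.C/[CH:8]=[CH:7]\N`.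

What is open? We ask where on the path the transition state lies, how the two breaking bonds stand to one another there, whether the path has one stage or several, and how high the climb is.

We need two conventions to follow the path. For the bonds, by bond order is meant the Wiberg bond order in the IAO basis. For the heights, energies are given in electronic energy at B3LYP-D3(BJ)/def2-SVP in the gas phase, unless something else is named, and a barrier is counted from the minimum at the reactant end of the path.

Now we walk. The things to watch are the two ring bonds that join the fragments. Near the start, at 1% of the stretch of the path in which the bonds change the electronic energy at B3LYP-D3(BJ)/def2-SVP in the gas phase is 12.7 kcal/mol above the minimum at the reactant end of the path, with C7-C4 at 1.75 Å (bond order 0.89), C5-C8 at 1.64 Å (0.93).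

Next we look for the place where each of these bonds is midway between what it was and what it becomes. The calculation finds that C7-C4 is half changed at 46% of the stretch of the path in which the bonds change, and that C5-C8 is half changed at 48% of that stretch.

We go on to the top. In the computed path the transition state lies at 62% of that stretch, and judged by how far the bond changes have come, the transition state is late. The reacting atoms there form a ring of five atoms. How do the two breaking bonds compare at that place? We find that at the transition state, C7-C4 and C5-C8 are about equally far along. As for the form of the whole event, along the path the bonds change in one stage.

How high is the top? For the path we have been walking the calculation gives a barrier of 62.7 kcal/mol in electronic energy above the minimum at the reactant end of the path at B3LYP-D3(BJ)/def2-SVP in the gas phase. A single-point energy on the same geometries yields a barrier of 74.9 kcal/mol in electronic energy above the minimum at the reactant end of the path at ωB97M-V/def2-TZVP//B3LYP-D3(BJ)/def2-SVP in the gas phase.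

What remains is the far end, where we look again at the distances between the two fragments and at what is left of the bond orders between them: at 98% of the stretch of the path in which the bonds change the electronic energy at B3LYP-D3(BJ)/def2-SVP in the gas phase is 57.2 kcal/mol above the minimum at the reactant end of the path, with C7-C4 at 2.89 Å (bond order 0.05), C5-C8 at 2.80 Å (0.05).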